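`CC[N+:1](=[CH2:6])[O-:8].CCCC[C:2]#[CH:4]`

The bonds we have to make are C6-C4 and O8-C2, and we write them into the step on the board: `CC[N+:1](=[CH2:6])[O-:8].CCCC[C:2]#[CH:4]>>CCCC[C:2]1=[CH:4][CH2:6][N:1](CC)[O:8]1`. Let us read the left side atom by atom. In `[CH2:6]=[N+:1]([O-:8])CC`, N1 carries an ethyl group, a double bond to the methylene carbon C6 and a single bond to O8, with a positive formal charge on N1 and a negative one on O8. In `[CH:4]#[C:2]CCCC`, the triple bond C4-C2 stands at the end of the chain: C4 carries a hydrogen, and C2 carries a butyl group.

Now the right side, `CCCC[C:2]1=[CH:4][CH2:6][N:1](CC)[O:8]1`. C6 is joined to C4 and O8 is joined to C2, so a ring of five atoms closes: N1, O8, C2, C4 and C6. In that ring, O8 stands between C2 and N1, and C6 stands between C4 and N1. N1 keeps its ethyl group, C2 keeps its butyl group and C4 keeps its hydrogen. C6-N1 drops to a single bond, C4-C2 goes from a triple bond to a double bond, and the formal charges are gone from N1 and O8.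

The step drawn here, read from left to right, is a 1,3-dipolar cycloaddition of a nitrone to an alkyne. The path runs in one stage.

We now need common ground for the numbers on the board: the setting, unless another is named: electronic energy, B3LYP-D3(BJ)/def2-SVP, the gas phase, with a barrier measured from the complex of the two partners. For the bonds, bond orders are Wiberg bond orders in the IAO basis.

Where does the transition state lie? The transition state comes at 39% of the stretch of the path in which the bonds change. Judged by how far the bond changes have come at the transition state, 32% on average (under 40% early, over 60% late), the transition state is early; the per cent of the stretch says where it lies on the way, which is another measure.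

How high is the climb to it? In the calculation it comes out as a 15.3 kcal/mol barrier at B3LYP-D3(BJ)/def2-SVP in the gas phase, in electronic energy, above the complex of the two partners. Beside it stands an 18.9 kcal/mol barrier at ωB97M-V/def2-TZVP//B3LYP-D3(BJ)/def2-SVP in the gas phase, in electronic energy, above the complex of the two partners.

What lengths and bond orders do C6-C4 and O8-C2 have beyond the transition state? At 49% of the stretch of the path in which the bonds change, the electronic energy at B3LYP-D3(BJ)/def2-SVP in the gas phase is 13.5 kcal/mol above the complex of the two partners, with C6-C4 at 2.00 Å (bond order 0.54), O8-C2 at 2.10 Å (0.40).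

We stay with the atoms C6, C4, O8 and C2. At 97% of that stretch the energy is -34.0 kcal/mol, with C6-C4 at 1.54 Å (bond order 0.98), O8-C2 at 1.48 Å (0.95).

The path goes on beyond the point at 97% of that stretch: the energy there is still 9.1 kcal/mol above the minimum at the product end of the path. The step as drawn has a -43.1 kcal/mol reaction energy at B3LYP-D3(BJ)/def2-SVP in the gas phase, in electronic energy, between the minima at the two ends of the path.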